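At the reactant end of the path stand two separate molecules, an azomethine ylide and an alkene, and the step is drawn as `CC/[CH:6]=[N+:4](\C)[CH2-:1].C/[CH:3]=[CH:5]\CC#N>>CC[C@H:6]1[N:4](C)[CH2:1][C@@H:5](CC#N)[C@H:3]1C`.

As drawn, from left to right, this step is a 1,3-dipolar cycloaddition of an azomethine ylide to an alkene.

In the ylide, `[CH2-:1]/[N+:4](C)=[CH:6]/CC`, the nitrogen N4 carries a methyl group and a formal positive charge. N4 is double-bonded to C6, which bears an ethyl group, and single-bonded to C1, a methylene end with a formal negative charge. In the alkene, `C/[CH:3]=[CH:5]\CC#N`, C3 and C5 share the double bond; C3 bears a methyl group, and C5 bears a methylene group that carries the cyano group.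

The product, `CC[C@@H:6]1[C@H:3](C)[C@H:5](CC#N)[CH2:1][N:4]1C`, holds a ring of five atoms: N4, C1, C5, C3 and C6. Two bonds form to close it, C6-C3 and C1-C5. C6-N4 drops to a single bond, and C3-C5 drops to a single bond. The product as drawn has no formal charge.

Energies and bond orders enter from here on. Unless something else is named, an energy here is an electronic energy at B3LYP-D3(BJ)/def2-SVP in the gas phase and a barrier is counted from the complex of the two partners. The bond orders are of Wiberg's kind, in the IAO basis. The pairs of atoms to watch are C6 with C3 and C1 with C5. 25% of the way along the stretch of the path in which the bonds change, the electronic energy at B3LYP-D3(BJ)/def2-SVP in the gas phase lies 1.4 kcal/mol above the complex of the two partners; C6-C3 measures 2.50 Å (bond order 0.22), C1-C5 measures 2.55 Å (0.22).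

How high is the barrier on this path? The calculation puts the step at a barrier that comes to 1.4 kcal/mol above the complex of the two partners, in electronic energy at B3LYP-D3(BJ)/def2-SVP in the gas phase. Beside it stands a barrier that comes to 2.6 kcal/mol above the complex of the two partners, in electronic energy at ωB97M-V/def2-TZVP//B3LYP-D3(BJ)/def2-SVP in the gas phase.

Where does the transition state lie? The transition state lies at 26% of the stretch of the path in which the bonds change.

And how far have the bond changes come there? Judged by how far the bond changes have come at the transition state, 19% on average (under 40% early, over 60% late), the transition state is early; the per cent of the stretch says where it lies on the way, which is another measure. The path runs in one stage.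

Near the close of the stretch, the same four atoms come back into view: C6 and C3, C1 and C5. 99% of the way along the stretch of the path in which the bonds change, the electronic energy at B3LYP-D3(BJ)/def2-SVP in the gas phase lies 45.2 kcal/mol below the complex of the two partners; C6-C3 measures 1.74 Å (bond order 0.90), C1-C5 measures 1.66 Å (0.93).

At 99% of that stretch the path is not yet at its end: the energy there lies 11.2 kcal/mol above the minimum at the product end of the path. The calculation gives a -56.4 kcal/mol reaction energy between the minima at the two ends of the path, in electronic energy at B3LYP-D3(BJ)/def2-SVP in the gas phase. For steps much like this one the more reliable ωB97M-V/def2-TZVP puts the reaction energy about 6 kcal/mol lower than B3LYP-D3(BJ)/def2-SVP does, which would make it about -62 kcal/mol for this step.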